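In `c1ccc(C[C:1]2=[CH:3][CH:6]=[CH:2][CH2:4][S:8]2)cc1>>c1ccc(C[C:1](=[S:8])/[CH:3]=[CH:6]\[CH:2]=[CH2:4])cc1`, S8-C4 is the one bond that has to be broken, and the drawing makes no bond between atoms that were apart.

The step drawn here, read from left to right, is a six-electron ring opening of a 2H-thiopyran, in which the bond from sulfur to the saturated ring carbon breaks, to an open-chain thiocarbonyl compound with a cis middle double bond.

What stands at the reacting atoms in the reactant? The ring has six members: S8, C1, C3, C6, C2 and C4, closing back to S8. C1 bears a benzyl group and a double bond to C3. C3, C6 and C2 each carry one hydrogen, and a second double bond joins C6 to C2. C4 is the ring's methylene carbon, with two hydrogens, between C2 and S8.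

Which ring bonds are drawn differently on the product side? S8-C1 rises to a double bond, and C3-C1 drops to a single bond. C6-C3 rises to a double bond, and C2-C6 drops to a single bond. C4-C2 rises to a double bond.

What is new in the product? The chain runs from S8 through C1, C3, C6 and C2 to C4, with S8 a terminal atom bound to C1 alone and C4 a terminal methylene end.

Counted from the reactant at its lowest located minimum: electronic energies, gas phase, geometries from B3LYP-D3(BJ)/def2-SVP throughout. At B3LYP-D3(BJ)/def2-SVP this step's barrier is 25.5 kcal/mol, at B3LYP-D3(BJ)/def2-TZVP 26.0 kcal/mol: a move by +0.5 kcal/mol. The median move among 290 steps of its class computed alike is +0.3 kcal/mol; eight of ten are found in the span from +0.1 kcal/mol to +0.7 kcal/mol: this step lies inside that span. A small median move, +0.3 kcal/mol: the allowance is what to mind; for a next step computed alike, put the B3LYP-D3(BJ)/def2-TZVP barrier at the B3LYP-D3(BJ)/def2-SVP barrier plus the class's median, allowance 0.4 kcal/mol: in eight of ten cases or more a counted step stayed within the allowance. This step's own barriers, 25.5 kcal/mol at B3LYP-D3(BJ)/def2-SVP and 26.0 kcal/mol at B3LYP-D3(BJ)/def2-TZVP, differ by 0.5 kcal/mol; the sum with the median, 25.8 kcal/mol, is 0.2 kcal/mol off, within the allowance. The 290 steps counted include this step. This step's barrier is better taken from ωB97M-V/def2-TZVP, which on the same geometries gives 33.3 kcal/mol.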